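`CC(C)(c1ccccc1Cl)[CH:9]=[O+:6][BH3-:4]`

The reacting carbon C9 carries one hydrogen and is bonded to a carbon bearing two methyl groups and a benzene ring with a chlorine ortho to the point of attachment, as the reaction shows: `CC(C)(c1ccccc1Cl)[CH:9]=[O+:6][BH3-:4]>>CC(C)(c1ccccc1Cl)[CH2:9][O:6][BH2:4]`. The step drawn here, read from left to right, is a hydride shift from boron to carbon in the Lewis adduct of a borane and a carbonyl compound. The left-hand molecule is an aldehyde whose carbonyl oxygen O6, doubly bonded to C9, is also bonded to boron B4, and B4 holds three hydrogens, among them H4. As drawn, O6 bears a formal positive charge and B4 a formal negative charge. The right-hand molecule is an alkoxyborane, in which O6 links the methylene carbon C9 to a boron carrying two hydrogens. In the step H4 passes from B4 to C9: the H4-C9 bond forms, the B4-H4 bond breaks, and C9-O6 drops to a single bond. The product as drawn has no formal charges, and its boron has three neighbours. The level is B3LYP-D3(BJ)/def2-SVP throughout, and the kind of energy is electronic; the zero of every barrier is the reactant at its lowest located minimum; a solvent model enters by single points alone, on the geometries optimised in the gas phase. This step's barrier stands at 18.3 kcal/mol in the gas phase and at 21.9 kcal/mol in a conductor-like polarizable continuum model of acetonitrile; that makes a shift of +3.6 kcal/mol. Among the steps counted for the class, 257 in all, this change of medium moves the barrier by +2.8 kcal/mol in the median; +2.0 kcal/mol to +3.4 kcal/mol covers eight of ten steps; this step, itself counted, lies above that span. Where a further step of this class comes in, its barrier in the gas phase plus 2.8 kcal/mol stands for the one in the conductor-like model of acetonitrile, in most cases within 0.8 kcal/mol (so far does the span reach from its median); the margin takes up the spread of the shift: how near a continuum model comes to a real solvent is another matter. On the present step 18.3 kcal/mol plus 2.8 kcal/mol comes out at 21.1 kcal/mol, beside 21.9 kcal/mol computed in the conductor-like model of acetonitrile; the two lie 0.8 kcal/mol apart, inside the margin; had nothing been added, 3.6 kcal/mol would lie between the two; a step past the span's end nearer the median may still be inside the margin, which goes by the longer side.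

How often such an estimate holds was counted on some computed cases of the class; for further cases it may hold less often.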